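Notes to self on the methyl shift in `C/[C-:6]=C(\N)[N+:5](N)(N)[CH3:1]`, written so I can rerun it in my head later.

Start with the ring in which the bonds change. It has four atoms: the methyl carbon C1, the ammonium nitrogen N5 that holds it, the alkene carbon bearing the amino group, and the carbanion carbon C6. As drawn, N5 carries the formal positive charge and has four substituents: C1, two amino groups and the alkene carbon. C6 carries the formal negative charge, has one methyl group of its own and is double-bonded to the alkene carbon that sits between it and N5. So plus and minus are separated by a single atom, and the methyl group is attached at the positive end.

The product is `C[C:6]([CH3:1])=C(N)[N:5](N)N`. Reading the two drawings against each other, two bonds are involved. C1-N5 breaks. C1-C6 forms. The alkene carbon in the middle keeps both of its ring neighbours, and both formal charges are gone in the product. C6 ends up with two methyl groups, and N5 is left as a neutral nitrogen with three substituents.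

Questions to carry along the path. Where do C1, N5 and C6 stand at the start of the stretch in which the bonds change, and what has the energy already reached there? How high is the top? Where on that stretch does the top lie? Does the path go through in one go or does it pause? Where do the atoms stand at the product end?

Conventions, once: bond orders are Wiberg bond orders in the IAO basis; barriers are counted from the minimum at the reactant end of the path; unless something else is named they are given in electronic energy, in the gas phase, at B3LYP-D3(BJ)/def2-SVP.

Begin at the reactant end, and look at the methyl carbon with its distance to each of its two partners. The calculation gives the following position: 4% into the stretch of the path in which the bonds change, the electronic energy at B3LYP-D3(BJ)/def2-SVP in the gas phase stands at 19.1 kcal/mol above the minimum at the reactant end of the path; C1-C6 is 2.52 Å long (bond order 0.06), C1-N5 is 1.61 Å long (0.88).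

Next thing to look at is the top of the profile itself. For its height the calculation gives a 39.8 kcal/mol barrier in electronic energy above the minimum at the reactant end of the path at B3LYP-D3(BJ)/def2-SVP in the gas phase. A single-point energy on the same geometry gives a 44.4 kcal/mol barrier in electronic energy above the minimum at the reactant end of the path at ωB97M-V/def2-TZVP//B3LYP-D3(BJ)/def2-SVP in the gas phase.

Where is that top located? According to the calculation, the transition state comes at 39% of the stretch of the path in which the bonds change, and judged by how far the bond changes have come, the transition state is central.

How far along the stretch does each bond reach its midpoint? The calculation puts it this way: C1-N5 is half changed at 37% of the stretch of the path in which the bonds change, and C1-C6 is half changed at 46% of that stretch.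

Is there any pause on the way? In the calculation, the path has a single stage.

Now go to the product end and look again at the methyl carbon between N5 and C6, and at the energy relative to where the path began. In the calculation, 98% into the stretch of the path in which the bonds change, the electronic energy at B3LYP-D3(BJ)/def2-SVP in the gas phase stands at -13.1 kcal/mol above the minimum at the reactant end of the path; C1-C6 is 1.86 Å long (bond order 0.95), C1-N5 is 2.38 Å long (0.03).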